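What must the step `COC[C:1](=[O:5])[SiH3:2]>>COC[C:1][O:5][SiH3:2]` make and break, and what stands at its reacting atoms on each side?

The bond Si2-O5 has to be made and the bond Si2-C1 has to be broken. As drawn, from left to right, this step is a 1,2-shift of silicon from carbon to oxygen in an acylsilane.

The reactant `COC[C:1](=[O:5])[SiH3:2]` is the acylsilane: C1 is a carbonyl carbon, double-bonded to O5 and single-bonded to Si2 and to the methylene carbon of a methoxymethyl group. Si2 carries three hydrogens, and O5 has no partner besides C1. The product `COC[C:1][O:5][SiH3:2]` is a carbene: C1 is drawn with two bonds, one to that methylene carbon and one to O5, and it bears no hydrogen. C1-O5 drops to a single bond. O5 now links C1 and Si2 through two single bonds, and Si2 has O5 as its one partner apart from its hydrogens.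

The geometries come from B3LYP-D3(BJ)/def2-SVP and stay the same at both levels; each reaction energy is taken between the reactant and the product, each at its lowest located minimum; the energies are electronic, in the gas phase. For this step the calculation gives a reaction energy of 30.5 kcal/mol at M06-2X/def2-TZVP and of 31.0 kcal/mol at ωB97M-V/def2-TZVP; the shift is +0.5 kcal/mol. Among the 105 steps counted for this class, shifts run from +0.3 kcal/mol to +0.8 kcal/mol in eight cases of ten, with a median of +0.6 kcal/mol; this step is among those counted and lies inside that span. On a further step of the class, its reaction energy at M06-2X/def2-TZVP plus 0.6 kcal/mol stands for the one at ωB97M-V/def2-TZVP, usually to within 0.3 kcal/mol, that span's farthest reach from its median; the margin tells how well the one level can stand in for the other in this class, not how accurate either is. For this step the rule yields 30.5 kcal/mol plus 0.6 kcal/mol, that is 31.1 kcal/mol; the value computed at ωB97M-V/def2-TZVP is 31.0 kcal/mol, a gap of 0.1 kcal/mol, inside the margin.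

How often such an estimate holds was counted on some computed cases of the class; for further cases it may hold less often.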